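The ether `C/[CH:9]=[CH:8]/[CH2:2][O:3]/[CH:1]=[CH:5]/c1ccc(C#N)cc1` carries a methyl group on C9 and a benzene ring with a cyano group on C5, and O3 stands between C2 and C1. Across the arrow stands `C[C@H:9]([CH:8]=[CH2:2])[C@@H:5](c1ccc(C#N)cc1)[CH:1]=[O:3]`, where C5 still holds that ring and C9 still holds the methyl group, and the two carbons are now joined. Reading the two drawings side by side, C5-C9 forms and O3-C2 breaks. C1-O3 rises to a double bond, C2-C8 rises to a double bond, C5-C1 drops to a single bond and C8-C9 drops to a single bond. As drawn, from left to right, this step is a Claisen-type [3,3]-sigmatropic rearrangement of an allyl vinyl or allyl aryl ether, sulfide or amine.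

The saddle point, where the reacting atoms form a ring of six atoms in a boat shape, and the minima on both sides were optimised at B3LYP-D3(BJ)/def2-SVP. Every other level here is a single point on those geometries. Before I plan around a barrier, I want to know: how high is it at each level, and how far apart do the levels sit on this one saddle point?

Unless something else is named, barriers are counted from the reactant at its lowest located minimum and given in electronic energy, in the gas phase, at B3LYP-D3(BJ)/def2-SVP. Here the calculation arrives at a barrier of 27.2 kcal/mol in electronic energy above the reactant at its lowest located minimum at B3LYP-D3(BJ)/def2-SVP in the gas phase. Taking the single points one functional at a time, the first gives a barrier of 36.6 kcal/mol in electronic energy above the reactant at its lowest located minimum at M06-2X/6-31G(d)//B3LYP-D3(BJ)/def2-SVP in the gas phase. The same functional with its second basis set gives a barrier of 35.9 kcal/mol in electronic energy above the reactant at its lowest located minimum at M06-2X/def2-TZVP//B3LYP-D3(BJ)/def2-SVP in the gas phase. A second functional brings a barrier of 31.2 kcal/mol in electronic energy above the reactant at its lowest located minimum at PBE0-D3(BJ)/def2-SVP//B3LYP-D3(BJ)/def2-SVP in the gas phase. With its second basis set, the figure is a barrier of 29.9 kcal/mol in electronic energy above the reactant at its lowest located minimum at PBE0-D3(BJ)/def2-TZVP//B3LYP-D3(BJ)/def2-SVP in the gas phase. The last single point, on a third functional, gives a barrier of 33.8 kcal/mol in electronic energy above the reactant at its lowest located minimum at ωB97X-D/def2-TZVP//B3LYP-D3(BJ)/def2-SVP in the gas phase.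

Now the reaction energies, in the same order, with the geometry's own level at the head. The list opens with a reaction energy of -9.3 kcal/mol in electronic energy between the reactant and the product, each at its lowest located minimum at B3LYP-D3(BJ)/def2-SVP in the gas phase. The first functional's two single points bring a reaction energy of -10.3 kcal/mol in electronic energy between the reactant and the product, each at its lowest located minimum at M06-2X/6-31G(d)//B3LYP-D3(BJ)/def2-SVP in the gas phase and a reaction energy of -9.1 kcal/mol in electronic energy between the reactant and the product, each at its lowest located minimum at M06-2X/def2-TZVP//B3LYP-D3(BJ)/def2-SVP in the gas phase. The second functional's two bring a reaction energy of -10.2 kcal/mol in electronic energy between the reactant and the product, each at its lowest located minimum at PBE0-D3(BJ)/def2-SVP//B3LYP-D3(BJ)/def2-SVP in the gas phase and a reaction energy of -9.4 kcal/mol in electronic energy between the reactant and the product, each at its lowest located minimum at PBE0-D3(BJ)/def2-TZVP//B3LYP-D3(BJ)/def2-SVP in the gas phase. The third functional brings a reaction energy of -11.8 kcal/mol in electronic energy between the reactant and the product, each at its lowest located minimum at ωB97X-D/def2-TZVP//B3LYP-D3(BJ)/def2-SVP in the gas phase.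

Back to the barrier, and to the gap between each single point and the geometry's own level, again in the same order. For the first single point, set against B3LYP-D3(BJ)/def2-SVP, M06-2X/6-31G(d)//B3LYP-D3(BJ)/def2-SVP raises the barrier, counted from the reactant at its lowest located minimum, by 9.4 kcal/mol; both barriers are in electronic energy in the gas phase. For its partner with the second basis set, set against B3LYP-D3(BJ)/def2-SVP, M06-2X/def2-TZVP//B3LYP-D3(BJ)/def2-SVP raises the barrier, counted from the reactant at its lowest located minimum, by 8.7 kcal/mol; both barriers are in electronic energy in the gas phase. On the second functional, set against B3LYP-D3(BJ)/def2-SVP, PBE0-D3(BJ)/def2-SVP//B3LYP-D3(BJ)/def2-SVP raises the barrier, counted from the reactant at its lowest located minimum, by 4.0 kcal/mol; both barriers are in electronic energy in the gas phase. With that functional's second basis set, set against B3LYP-D3(BJ)/def2-SVP, PBE0-D3(BJ)/def2-TZVP//B3LYP-D3(BJ)/def2-SVP raises the barrier, counted from the reactant at its lowest located minimum, by 2.7 kcal/mol; both barriers are in electronic energy in the gas phase. Finally, set against B3LYP-D3(BJ)/def2-SVP, ωB97X-D/def2-TZVP//B3LYP-D3(BJ)/def2-SVP raises the barrier, counted from the reactant at its lowest located minimum, by 6.6 kcal/mol; both barriers are in electronic energy in the gas phase.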